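In the reaction `C1C[C@H]([C:2](C(=O)NCc2cc(OC)c(cc2)O)=[CH2:5])C[C@@H]2[C@@](O)(CCC[C@]21C)C.C1[CH:1]CCCC1>>[CH:1]1(CCCCC1)[CH2:5][C:2](C(=O)NCc1ccc(O)c(c1)OC)[C@H]1CC[C@]2(C)CCC[C@]([C@H]2C1)(C)O`, C5 is a terminal methylene carbon that bears two hydrogens and is joined by its double bond to C2. C2 carries two further groups: the carbonyl carbon of a secondary amide, whose nitrogen bears a benzyl group with hydroxy and methoxy substituents on its ring, and a ring carbon of a fused bicyclic framework. C1, the radical carbon of the cyclohexyl radical, bears one hydrogen and two ring methylene groups. In kind, the step is an attack of a carbon radical on the methylene carbon of an alkene that bears a carbonyl group. As drawn, C5-C1 forms and C5-C2 becomes a single bond, and in the product the unpaired electron is drawn on C2.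

How long is the forming bond at the saddle point, and what does C5-C2 measure there? The optimised transition state has C5-C1 of length 2.31 Å at the saddle point and a C5-C2 distance of 1.36 Å in the transition state. For comparison, the alkene shows a C5-C2 separation of 1.33 Å at the path's start. The two bonds appear as a C5-C1 distance of 1.55 Å at the product end and a C5-C2 distance of 1.49 Å at the product end of the path.

How high does the barrier lie, and where does the step finish? For the energies, the measure is gas-phase free energy (298 K and 1 atm, low modes after Grimme), from the complex of both partners. The source of both energies and geometries is a neural network potential named OrbMol v2. The step faces an 8.1 kcal/mol barrier. The calculation places the balance of the step at a -20.7 kcal/mol reaction energy, from one end of the path to the other. The barrier starts from one arrangement and conformer of the partners, and a lower one is not ruled out. The potential imitates ωB97M-V with def2-TZVPD.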